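I start from the drawings. The alkene is `[CH2:10]=[CH2:2]` in one member and `C[CH:2]=[CH2:10]` in the other. The partner is `C[C:6](=[O:7])[O:3][OH:4]` in both. The whole step for the hydrogen member is `[CH2:10]=[CH2:2].C[C:6](=[O:7])[O:3][OH:4]>>[CH2:10]1[CH2:2][O:4]1.C[C:6]([OH:7])=[O:3]`. The change sits on C2: hydrogen or methyl. C2 is itself a reacting atom. C2-O4 forms there, and C10-O4 forms at the neighbouring carbon. On the peracid side, O4-O3 breaks and O4-H4 breaks, while H4-O7 forms.

What would one guess from this alone? The forecaster reasoned that the alkene supplies the electrons to the incoming oxygen. It reasoned that a methyl group on C2 would push electron density into the double bond. The forecaster thought that the methyl group would also stabilise positive charge building on C2. It expected almost no penalty from one methyl group facing a compact peracid. The forecaster concluded that the methyl member would have the lower barrier, and it expected a definite gap between the two.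

I need energies now, and energies are given in electronic energy at ωB97M-V/def2-TZVP//B3LYP-D3(BJ)/def2-SVP in the gas phase, unless something else is named, and a barrier is counted from the separated molecules. On the order of the two barriers: the blind forecast that the methyl member would have the lower barrier holds: the barrier in electronic energy above the separated molecules at ωB97M-V/def2-TZVP//B3LYP-D3(BJ)/def2-SVP in the gas phase for the methyl member, 24.0 kcal/mol, is lower than that for the hydrogen member, 26.4 kcal/mol. The blind forecast of 3.0 kcal/mol for the gap by which the methyl member would lie below the other, both barriers taken in electronic energy above the separated molecules at ωB97M-V/def2-TZVP//B3LYP-D3(BJ)/def2-SVP in the gas phase, came out 0.6 kcal/mol too large, which counts as a hit. I commit to the difference itself: the barrier in electronic energy above the separated molecules at ωB97M-V/def2-TZVP//B3LYP-D3(BJ)/def2-SVP in the gas phase of the methyl member lies 2.4 kcal/mol below that of the hydrogen member.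

Now the saddle points. For progress along bonds, the bond orders are of Wiberg's kind, in the IAO basis, at B3LYP-D3(BJ)/def2-SVP. I ask about the two carbon-oxygen contacts. In the hydrogen member, C10-O4 at the transition state of the hydrogen member, 2.02 Å, and C2-O4, 2.04 Å, are about the same, and C10-O4 and C2-O4 are about equally far along at the transition state of the hydrogen member. Turning to the methyl member, C10-O4 at the transition state of the methyl member, 2.05 Å, and C2-O4, 2.07 Å, are about the same, and C10-O4 and C2-O4 are about equally far along at the transition state of the methyl member.

Next the proton. For the hydrogen member, C2-O4 is further along than O4-H4 at the transition state of the hydrogen member, and at the transition state of the hydrogen member, H4-O7 is less advanced than O4-O3. For the methyl member, C2-O4 is further along than O4-H4 at the transition state of the methyl member, and O4-O3 is further along than H4-O7 at the transition state of the methyl member.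

Side by side, the two members are about the same in the C2-O4 distance, the H4-O7 distance, the O4-H4 distance, the O4-O3 distance, the share of its change in bond order that C10-O4 has made, the share of its change in bond order that C2-O4 has made, the share of its change in bond order that H4-O7 has made, the share of its change in bond order that O4-H4 has made and the share of its change in bond order that O4-O3 has made, all at the transition state. On position along the path, the transition state is early in both members.

Where does the step end? The calculation finds that the reaction energy in electronic energy between the separate, relaxed molecules of the two sides at ωB97M-V/def2-TZVP//B3LYP-D3(BJ)/def2-SVP in the gas phase for the hydrogen member, -47.8 kcal/mol, is higher than that for the methyl member, -49.7 kcal/mol.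

I finish with the geometry's own level, where the barrier in electronic energy above the separated molecules at B3LYP-D3(BJ)/def2-SVP in the gas phase for the hydrogen member, 16.0 kcal/mol, is higher than that for the methyl member, 13.4 kcal/mol.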